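`O=[S:10]1(=O)[CH2:6][CH:7]=[CH:8][CH:2]=[C:5](C(F)(F)F)[CH2:9]1>>O=[S:10]=O.FC(F)(F)[C:5](/[CH:2]=[CH:8]\[CH:7]=[CH2:6])=[CH2:9]`

`CC(C)(C)[C:5]1=[CH:2][CH:8]=[CH:7][CH2:6][S:10](=O)(=O)[CH2:9]1>>CC(C)(C)[C:5](/[CH:2]=[CH:8]\[CH:7]=[CH2:6])=[CH2:9].O=[S:10]=O`

The two reactions shown share their class: either one, taken from left to right as drawn, is a cheletropic loss of sulfur dioxide from a 2,7-dihydrothiepine 1,1-dioxide to a hexa-1,3,5-triene whose middle double bond is cis along the chain.

The two structures differ in a single group: the trifluoromethyl member carries a trifluoromethyl group on C5, and the tert-butyl member carries a tert-butyl group on that atom. The left-hand side of each reaction holds one molecule, a seven-membered ring with the atoms in the order S10, C6, C7, C8, C2, C5, C9, and with two oxygen atoms on S10. The right-hand side holds two molecules: sulfur dioxide, which contains S10, and an open chain of the six carbon atoms, with C6 and C9 as its methylene ends. In both reactions the bonds C6-S10 and C9-S10 are gone from the right-hand side. There, C6-C7, C8-C2 and C5-C9 are double bonds, each drawn single on the left-hand side, while C7-C8 and C2-C5, each drawn double on the left-hand side, are single bonds. The changed group sits on C5 on each side, directly on an atom whose bonds change. C5 is also next to C9, one of the two carbon atoms that lose their bond to S10.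

Two reaction energies within 1.0 kcal/mol of each other are too close to call; otherwise the more negative one is named as the lower; the level B3LYP-D3(BJ)/def2-SVP and electronic energy are common to the four reaction energies; structures are not part of the comparison: reactants and products are the gas-phase ones in both media; right-hand side less left-hand side, taken between the separate, relaxed molecules of the two sides: that is either member's reaction energy.

For the reaction energy in the gas phase the calculation returns 14.1 kcal/mol for the trifluoromethyl member and 17.6 kcal/mol for the tert-butyl member, so that the trifluoromethyl member lies 3.5 kcal/mol lower.

The trifluoromethyl member has a reaction energy of 16.1 kcal/mol in a conductor-like polarizable continuum model of toluene, the tert-butyl member one of 19.2 kcal/mol; the difference comes to 3.1 kcal/mol, and the lower value belongs to the trifluoromethyl member.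

The tert-butyl member's reaction energy less the trifluoromethyl member's equals the energy of an exchange on paper, in which the tert-butyl member's reaction runs forwards and the trifluoromethyl member's backwards.

From the gas phase to the conductor-like model of toluene, +2.0 kcal/mol is the shift of the trifluoromethyl member's reaction energy and +1.6 kcal/mol that of the tert-butyl member's: the difference goes from +3.5 kcal/mol to +3.1 kcal/mol, a change of 0.4 kcal/mol.

From 92 reactions of this class 128 pairs were formed and counted: a pair's difference changes by a median of 0.2 kcal/mol, against 1.6 kcal/mol for a reaction energy alone, both as sizes; in eight pairs out of ten the change is 0.4 kcal/mol or less; of 82 pairs with a lower member in the gas phase, that member is still the lower in the conductor-like model of toluene in 75, the other one in none, and the call is too close in 7; this pair is one of the pairs counted for the class.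

In the case of one more pair from this class, the difference in the gas phase is kept as the estimate in the conductor-like model of toluene, with 0.4 kcal/mol either way covering eight cases out of ten; the lower member stays the lower in 75 of 82 pairs that can be ranked; single reaction energies are shifted at least twice as much, 1.6 kcal/mol against 0.2 kcal/mol in the median; the counts compare one setting with the other and give no verdict on the continuum model.

The rule, applied to this pair, misses by 0.4 kcal/mol, within the 0.4 kcal/mol allowed; in the gas phase as in the conductor-like model of toluene, the lower reaction energy belongs to the trifluoromethyl member.

How often such an estimate holds was counted on some computed cases of the class; for further cases it may hold less often.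

On the same geometries the more reliable ωB97M-V/def2-TZVP gives gas-phase reaction energies of +22.8 kcal/mol for the trifluoromethyl member and +23.6 kcal/mol for the tert-butyl member. By those values the two reaction energies are too close to rank. In toluene, by the same solvent shifts as above, they become +24.8 kcal/mol for the trifluoromethyl member and +25.2 kcal/mol for the tert-butyl member, so there the two reaction energies are too close to rank.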